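`O=[N+]([O-])c1ccc(NC(=O)c2cc(Cl)cc(C(C)(C)C)[c:4]2[O-:8])c(c1)Cl.C(=C)[CH2:7][Br:5]`

As drawn, O8 carries the negative charge and sits on ring carbon C4. The two ring positions next to C4 bear a tert-butyl group and an amide group, and the amide nitrogen carries a second ring with a chlorine and a nitro group. C7 is a methylene carbon that bears Br5 and a vinyl group: `O=[N+]([O-])c1ccc(NC(=O)c2cc(Cl)cc(C(C)(C)C)[c:4]2[O-:8])c(c1)Cl.C(=C)[CH2:7][Br:5]>>c1c([N+](=O)[O-])ccc(NC(=O)c2cc(cc(C(C)(C)C)[c:4]2[O:8][CH2:7]C=C)Cl)c1Cl.[Br-:5]`.

In kind, the step is a halide displacement at carbon by an aryloxide.

Which bonds have to change? O8-C7 forms and C7-Br5 breaks.

How hard should this step be? The forecaster reasoned that O8 would be a poor nucleophile. Its charge should spread into the ring, and the amide should draw it off further. The forecaster expected a link from the amide N-H to O8 that would have to weaken. The tert-butyl group should also stand close to O8. The allyl double bond should help the transition state, and bromide should be a good leaving group. The forecaster concluded that these features would raise the barrier over that of a simple phenoxide.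

What shape should the transition state have? The forecaster reasoned that a weak nucleophile would push C7-Br5 toward a moderately advanced departure. It expected O8-C7 to remain clearly longer than a finished ether bond.

How do the two bonds look in the calculation? The bond to bromide shows a C7-Br5 separation of 1.97 Å at the start of the path and a C7-Br5 distance of 2.69 Å in the transition state. The bond to oxygen shows O8-C7 measuring 1.91 Å in the transition structure and an O8-C7 distance of 1.46 Å at the product end of the path. On the forming bond, the blind forecast of 2.02 Å for O8-C7 at the saddle is 0.11 Å longer than the calculated value. The forecast of 2.38 Å for C7-Br5 is 0.31 Å shorter than the calculated value.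

How far have the bonds changed at the saddle point? Bond orders (Wiberg) and charges come from GFN2-xTB. The computed structure shows O8-C7 with a bond order of 0.43 in the transition structure and C7-Br5 with a bond order of 0.30. The ring bond to oxygen appears as C4-O8 with a bond order of 1.22.

Which partner gives up electrons? The substrate has given up charge at the transition state, and the allyl bromide has taken up charge at the transition state.

How large is the barrier? Energies are gas-phase electronic energy, measured from the complex of the two partners, unless said otherwise. Behind the energies and coordinates stands OrbMol v2 (a neural network potential). The calculation arrives at a 23.4 kcal/mol barrier. The blind forecast of 15.0 kcal/mol for the barrier lies 8.4 kcal/mol under the calculated value. The path started from a single initial conformer. The potential was built to copy ωB97M-V with def2-TZVPD.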